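The bonds to be made and broken are read from `CC(=O)[C:7]1=[C:4](C)[N:2](C)[C:3](=[O:1])[C:8]1=[O:5]>>CC(=O)[C:7](/[C:4](C)=[N:2]/C)=[C:8]=[O:5].[C-:3]#[O+:1]`: no new link between separate atoms is made, and N2-C3 and C3-C8 are broken. The step drawn here, read from left to right, is a loss of carbon monoxide from a pyrrole-2,3-dione to an imidoylketene. The reactant `CC(=O)[C:7]1=[C:4](C)[N:2](C)[C:3](=[O:1])[C:8]1=[O:5]` is a single five-membered ring of four carbon atoms and one nitrogen atom. On the product side stand two molecules: the open-chain imidoylketene `C/[N:2]=[C:4](\C)[C:7](=[C:8]=[O:5])C(C)=O` and carbon monoxide `[C-:3]#[O+:1]`. In the reactant, N2 and C8 are the two ring neighbours of C3, which carries O1 as a carbonyl oxygen. C8 carries O5 as a second carbonyl oxygen, and a ring double bond joins C7 to C4. C7 bears an acetyl group, C4 a methyl group and N2 a methyl group. C3 and O1 leave as one unit, carbon monoxide, drawn with a triple bond C3-O1 and with formal charges of minus on C3 and plus on O1. The four ring atoms left behind form an open chain from N2 through C4 and C7 to C8. Along this chain N2-C4 rises to a double bond, C7-C4 drops to a single bond and C8-C7 rises to a double bond. C7, C8 and O5 now form the cumulated ketene unit, and N2-C4 is the imine bond of the imidoyl part. Throughout this class one molecule becomes two; the two reaction energies told here are taken between the separate, relaxed molecules of the two sides, as the product side's energy less the reactant side's; energies, geometries and harmonic frequencies alike come from B3LYP-D3(BJ)/def2-SVP, gas phase; 298.15 K, every species an ideal gas at 1 atm. This step has an electronic reaction energy of 45.1 kcal/mol; in free energy it stands at 28.1 kcal/mol: a correction of -17.0 kcal/mol. -13.9 kcal/mol is the entropy term by itself: splitting one molecule into two trades vibration for translation and rotation; the rest of the correction, -3.1 kcal/mol, is zero-point energy and thermal enthalpy. Class aside, over 8,144 computed steps in which one molecule becomes two, none larger than 24 non-hydrogen atoms, the middle one of the corrections is -15.1 kcal/mol; four in five stay between -17.1 kcal/mol and -13.3 kcal/mol; for a similar step of a class not counted here: take 15.1 kcal/mol off its electronic reaction energy; margin 2.0 kcal/mol. The margin is too narrow for some kinds of splitting, though, which take off about 18 kcal/mol. Within the class, over 226 counted steps, the correction has its median at -16.5 kcal/mol; -17.0 kcal/mol to -15.8 kcal/mol holds four of five; the step told here stands at the lower end of that range. The reaction energy in free energy of a further step of this class is estimated by its electronic reaction energy less 16.5 kcal/mol, the margin being 0.7 kcal/mol, as far as that range reaches from the median; neither margin says how accurate a reaction energy is at this level: each measures the spread of the correction. For this step the count of molecules alone leads to 30.0 kcal/mol, the calculation to 28.1 kcal/mol: a gap of 1.9 kcal/mol, inside the count's margin of 2.0 kcal/mol. The class's rule yields 45.1 kcal/mol less 16.5 kcal/mol, that is 28.6 kcal/mol, and leaves 0.5 kcal/mol to the computed 28.1 kcal/mol: inside the class's margin of 0.7 kcal/mol; of the two the class's rule lands nearer. This step's electronic reaction energy is better taken from ωB97M-V/def2-TZVP, which on the same geometries gives +34.0 kcal/mol.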